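Problem: for the step `C=[C:5](C)[C@H:1](C)[CH2:7][NH:9]N>>C[CH:1]=[CH2:7].C=[C:5](C)[NH:9]N`, how high is the barrier above the reactant, and which of N9-C5 and C7-N9 is further along at the transition state? The convention for the answer is this. The RGD1 data set gives the saddle point and the energies: electronic energies at B3LYP-D3/TZVP in the gas phase, each side as the set optimised it, each molecule on its own. Ours, on the set's geometries, are the bond orders (Wiberg, IAO basis) and the IAO charges, at B3LYP-D3(BJ)/def2-SVP. The set assigned the saddle point to this reaction with a trained classifier, and it reports no path followed from it at a DFT level.

Solution. Read the structures as drawn. In the reactant C5 is bonded to C1, C1 to C7, and C7 to N9. In the products N9 is bonded to C5. So N9-C5 forms, while C1-C5 breaks and C7-N9 breaks. C1-C7 rises to a double bond, which gives `[CH2:7]=[CH:1]C` beside `C=[C:5](C)[NH:9]N`. The reacting atoms C5, C1, C7 and N9 form a ring of four atoms at the transition state.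

The forecaster reasoned that a thermal four-centre exchange of this kind has no stabilising orbital pattern. It reasoned that two bonds would be given up before much is recovered, and that the nitrogen lone pair would overlap poorly with C5. The groups on the reacting atoms were expected to help only a little, so the forecaster expected a barrier above that of ordinary pericyclic steps. For the geometry, the forecaster argued that carbon-carbon bonds break late and, mistakenly, that the departing fragment would gain allylic-type stabilisation (C1-C5 is a vinylic bond, not an allylic one), so C1-C5 should be stretched well past its normal length. The carbon-nitrogen bond was thought to be weaker and more polar, and it should be stretched somewhat less.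

For the height, the calculation finds a barrier of 77.5 kcal/mol above the reactant. The blind forecast of 58.0 kcal/mol for the barrier came out 19.5 kcal/mol too low. The two sides differ by a reaction energy of 16.8 kcal/mol. The way back has a 60.7 kcal/mol reverse barrier above the separate products.

The optimised saddle point has 1.54 Å for N9-C5 and 2.16 Å for C1-C5 and 1.67 Å for C7-N9 at the transition state. On the carbon-carbon distance: the forecast of 2.25 Å for C1-C5 came out 0.09 Å too long, which counts as a hit. The forecast of 2.10 Å for C7-N9 came out 0.43 Å too long.

How far has each nitrogen bond come? In bond order, N9-C5 has made 76% of its change in bond order, and C7-N9 has made 32% of its change in bond order. The guess that two bonds would be given up before much is recovered did not hold.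

The answer: a barrier of 77.5 kcal/mol above the reactant at B3LYP-D3/TZVP; N9-C5 further along than C7-N9 at the transition state.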